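What changes in this carbene, bond by bond, and how far is its barrier corrected?

Start with what the drawing shows at the reacting atoms: `C[O:4][C:1][CH2:6]C(F)F>>C[O:4]/[CH:1]=[CH:6]/C(F)F`. On the left, C1 is the carbene carbon, and it has two neighbours: O4 of the methoxy group, and C6. No hydrogen stands on C1. C6 bears two hydrogens, one of which we name H6, and also the difluoromethyl group, whose carbon carries two fluorine atoms. The methoxy group therefore sits directly on one reacting carbon and the difluoromethyl group directly on the other. Neither side has a ring or a formal charge. The two sides are isomers: one molecule on the left, one on the right, built from the same atoms.

The step drawn here, read from left to right, is a 1,2-shift of hydrogen in a singlet carbene.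

Now the bonds, by their labels. The hydrogen that changes its partner is H6. H6-C6 breaks. H6-C1 forms. These are the two bonds that vanish or appear in the drawing, and both involve the same hydrogen. C6-C1, a single line on the left, rises to a double bond. O4-C1 is a single line on both sides of the arrow, so the drawing alone shows no change there. The methyl group on O4, the unnamed hydrogen on C6 and the two fluorine atoms keep their bonds throughout.

What is new in the product is the C6-C1 double bond and a hydrogen on C1: C1 now bears the former H6 and O4, C6 bears one hydrogen and the difluoromethyl group, and the methoxy and difluoromethyl groups are drawn on opposite sides of the new double bond.

Both barriers count from the reactant at its lowest located minimum, at B3LYP-D3(BJ)/def2-SVP, with geometries and harmonic frequencies of that level, as an ideal gas at 298.15 K and 1 atm; in this class one molecule passes through the saddle point. A Gibbs free energy of activation adds to the electronic barrier the changes in zero-point energy, thermal enthalpy and, times minus the temperature, entropy. This reaction's barrier: 22.7 kcal/mol in electronic energy, 21.2 kcal/mol in free energy; the correction is -1.5 kcal/mol. Over 117 counted reactions of the class: a median of -1.6 kcal/mol, -2.6 kcal/mol to -0.8 kcal/mol for four in five; here it lies inside that range. A margin of 1.0 kcal/mol around the electronic barrier less 1.6 kcal/mol took in at least four in five of these reactions: keep it for a further reaction. What the median correction gives here, 21.1 kcal/mol, misses the computed 21.2 kcal/mol by 0.1 kcal/mol: inside the margin.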